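What can be read off the structures before anything is computed? In the diene `CO[C:7]([CH:2]=[CH2:6])=[CH2:1]` a methoxy group sits on C7, an inner carbon bonded to the methylene end C1. The aldehyde of one member is `FC(F)[CH:3]=[O:8]`, with a difluoromethyl group on the carbonyl carbon C3. The aldehyde of the other member is `CC(=O)OC[CH:3]=[O:8]`, with an acetoxymethyl group on that same carbon. The reaction, drawn for the difluoromethyl member, is `CO[C:7]([CH:2]=[CH2:6])=[CH2:1].FC(F)[CH:3]=[O:8]>>CO[C:7]1=[CH:2][CH2:6][O:8][C@@H:3](C(F)F)[CH2:1]1`. Two bonds form, C1-C3 and C6-O8. C7-C2 rises to a double bond, C3-O8 drops to a single bond, C1-C7 drops to a single bond and C2-C6 drops to a single bond. The one change therefore stands directly on C3, an atom that gains a bond.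

The forecaster expected the barrier to depend mainly on how electrophilic C3 would be. It reasoned that two fluorines in the group on C3 would withdraw strongly through a single bond. It mistakenly placed the ester oxygen of the acetoxymethyl group one carbon further off, though that oxygen sits on the carbon next to C3 just as the fluorines do, and reasoned that the oxygen would pull more weakly on C3. The forecaster concluded that the difluoromethyl member would have the lower barrier, and it guessed at the size of the gap.

Here the level is ωB97M-V/def2-TZVP//B3LYP-D3(BJ)/def2-SVP in the gas phase, energies are told in electronic energy and a barrier is measured from the separated molecules, save where something else is named. The members are compared by their exo transition states, and the endo ones are left out. The blind forecast that the difluoromethyl member would have the lower barrier holds: the barrier in electronic energy above the separated molecules at ωB97M-V/def2-TZVP//B3LYP-D3(BJ)/def2-SVP in the gas phase for the difluoromethyl member, 16.1 kcal/mol, is lower than that for the acetoxymethyl member, 23.0 kcal/mol. As to the size of the gap, the blind forecast of 3.0 kcal/mol for the gap by which the difluoromethyl member would lie below the other, both barriers taken in electronic energy above the separated molecules at ωB97M-V/def2-TZVP//B3LYP-D3(BJ)/def2-SVP in the gas phase, came out 3.9 kcal/mol too small. How wide is that gap itself? The barrier in electronic energy above the separated molecules at ωB97M-V/def2-TZVP//B3LYP-D3(BJ)/def2-SVP in the gas phase of the acetoxymethyl member lies 6.9 kcal/mol above that of the difluoromethyl member.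

A barrier alone says nothing about the bonds, and these have to be looked at one by one. For that, by bond order is meant the Wiberg bond order in the IAO basis, by charge the IAO charge, at B3LYP-D3(BJ)/def2-SVP. The group stands on C3. The bond to ask about now is C1-C3, and beside it the ring-closing C6-O8. At the transition state of the difluoromethyl member, C1-C3 is further along than C6-O8. In the other member the answer reads from the opposite bond: at the transition state of the acetoxymethyl member, C6-O8 is less advanced than C1-C3. How far has each bond come, and what charges sit on the reacting atoms around C3? The two members are about the same in the share of its change in bond order that C1-C3 has made, the share of its change in bond order that C6-O8 has made, the charge on C1, the charge on C6 and the charge on O8, all at the transition state. That leaves C3 itself, the atom that carries the group. The charge on C3 at the transition state of the difluoromethyl member, 0.14 e, is more negative than that at the transition state of the acetoxymethyl member, 0.17 e.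

Where does each step end? The reaction energy in electronic energy between the separate, relaxed molecules of the two sides at ωB97M-V/def2-TZVP//B3LYP-D3(BJ)/def2-SVP in the gas phase for the acetoxymethyl member, -28.3 kcal/mol, is higher than that for the difluoromethyl member, -34.4 kcal/mol. One question remains: what do the two barriers come to at the geometry's own level? The barrier in electronic energy above the separated molecules at B3LYP-D3(BJ)/def2-SVP in the gas phase for the difluoromethyl member, 10.0 kcal/mol, is lower than that for the acetoxymethyl member, 17.8 kcal/mol.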